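`[H]/[N:4]=[C:8](C=O)/[C:3](N)=[CH:6]\[NH2:7]`

Two bonds to hydrogen carry this step: N7-H7 breaks and N4-H7 forms. The reactant `[H]/[N:4]=[C:8](C=O)/[C:3](N)=[CH:6]\[NH2:7]` has H7 on the amino nitrogen N7, which is joined to C6. The chain runs on through C3 and C8 to the imine nitrogen N4. The hydrogen thus passes from one end of a five-atom chain to the other.

What happens to the chain in between? In the product `[H]/[N:7]=[CH:6]/[C:3](N)=[C:8](/C=O)[NH2:4]` the roles of the two ends are exchanged. N7-C6 rises to a double bond, and so does C3-C8. C3-C6 drops to a single bond. C8-N4 drops to a single bond as well, and N4 becomes the amino nitrogen. The amino group on C3 and the aldehyde group on C8 are drawn the same on both sides of the arrow.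

On which structures do the energies stand? The saddle point and the minima on either side of it were optimised at B3LYP-D3(BJ)/def2-SVP in the gas phase. Each further level is a single point on those structures. As for the convention, what follows is electronic energy at B3LYP-D3(BJ)/def2-SVP in the gas phase wherever nothing else is named, with each barrier counted from the minimum at the reactant end of the path.

How high is the barrier for handing H7 across, and how does its value differ when another level evaluates the same stationary points? The shifts come before the barriers themselves, taken from the geometry's own level to each of the three others in turn.

What does leaving out the dispersion correction do, with the basis set kept? In the calculation, in electronic energy in the gas phase, the change from B3LYP-D3(BJ)/def2-SVP to B3LYP/def2-SVP//B3LYP-D3(BJ)/def2-SVP moves the barrier, counted from the minimum at the reactant end of the path, by 0.1 kcal/mol, which counts as about the same.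

What does the next level do, where functional and basis set both differ from those of the optimisation? Here, in electronic energy in the gas phase, the change from B3LYP-D3(BJ)/def2-SVP to M06-2X/def2-TZVP//B3LYP-D3(BJ)/def2-SVP raises the barrier, counted from the minimum at the reactant end of the path, by 3.5 kcal/mol.

And the remaining level, with the same basis set as the one just named? For it, in electronic energy in the gas phase, the change from B3LYP-D3(BJ)/def2-SVP to ωB97M-V/def2-TZVP//B3LYP-D3(BJ)/def2-SVP raises the barrier, counted from the minimum at the reactant end of the path, by 4.9 kcal/mol.

With the shifts told, which barriers stand behind them? In the same order of levels, with the saddle point and the minima on both sides kept as optimised at B3LYP-D3(BJ)/def2-SVP, the barrier in electronic energy above the minimum at the reactant end of the path in the gas phase comes to 5.0 kcal/mol at B3LYP-D3(BJ)/def2-SVP, 4.9 kcal/mol at B3LYP/def2-SVP, 8.5 kcal/mol at M06-2X/def2-TZVP and 9.8 kcal/mol at ωB97M-V/def2-TZVP.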